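`C[C:5](C)=[C:4]=O.COC(=O)OC[CH:7]=[O:3]`

The forecaster judged on sight that a ketene and an aldehyde carbonyl would join here in a thermal cycloaddition, closing a four-membered lactone. It reasoned that the central ketene carbon C4 would be the electrophilic site and that the aldehyde oxygen O3 would be the best nucleophile present. The oxygen-to-carbon bond should therefore run ahead, with C4-O3 fairly short at the transition state. The forecaster expected C5-C7 to stay long at that point, since C7 would become electrophilic enough only as O3 was pulled toward C4. The forecaster reasoned that the ketene would have to bend out of linearity and that the aldehyde would have to pyramidalize with no Lewis acid to assist. It expected both motions to be paid for in the barrier. The forecaster concluded that one bond advanced and the other just begun would place the transition state midway along the path, and so central.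

Which molecule brings which atoms? Partner A is `C[C:5](C)=[C:4]=O`, which bears C4 and C5, and partner B is `COC(=O)OC[CH:7]=[O:3]`, which bears O3 and C7. The drawn product shows what must change: C5-C7 forms and C4-O3 forms, closing the ring. The two methyl groups stand on C5, and the carbonate group stands on the methylene next to C7; neither group appears among the bonds that change. Does the path pause at an intermediate on the way? In the calculation, the path runs in one stage.

How far apart are the reacting atoms at the saddle point? The optimised structure has C5-C7 at 2.18 Å at the transition state. The forecast of 2.30 Å for C5-C7 was 0.12 Å too long, which counts as a hit. For the other new bond, the same structure has C4-O3 at 1.95 Å. The forecast of 1.80 Å for C4-O3 was 0.15 Å too short, which counts as a hit. For scale, the ring in the calculation ends with C5-C7 at 1.56 Å at the product end of the path and C4-O3 at 1.37 Å.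

A distance still leaves open how much of a bond exists. By bond order is meant the Wiberg bond order in the IAO basis, by charge the IAO charge, at B3LYP-D3(BJ)/def2-SVP. The bond order of C5-C7 at the transition state, 0.35, and that of C4-O3, 0.31, are about the same. In the two multiple bonds of the reactants, the saddle point has C5-C4 with a bond order of 1.32 at the transition state and C7-O3 with a bond order of 1.37. Measured against the whole change, C5-C7 has made 36% of its change in bond order, and C4-O3 has made 30% of its change in bond order. By this measure, the forecast that C4-O3 would run ahead does not hold. On average the two forming bonds stand at 33% of their change in bond order. The blind forecast that the transition state would be central does not hold: this is an early transition state.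

What motion carries the structure across the saddle? The calculation has a single imaginary frequency of 513i cm-1. Within that mode, of the stretching of the two forming bonds in the imaginary mode, C5-C7 makes up 26%, and of the stretching of the two forming bonds in the imaginary mode, C4-O3 makes up 74%. And what do the atoms at the oxygen end of the ring closure carry? O3 starts with a charge of -0.37 e on O3 at the reactant end of the path, and the saddle point has a charge of -0.49 e on O3 at the transition state. Its new neighbour C4 starts with a charge of 0.40 e on C4 at the reactant end of the path, and the saddle point has a charge of 0.46 e on C4 at the transition state.

Now the energies have to be asked for. What follows is electronic energy at B3LYP-D3(BJ)/def2-TZVP on geometries from B3LYP-D3(BJ)/def2-SVP in the gas phase wherever nothing else is named, with each barrier counted from the complex of the two partners. How is the cost of reaching the saddle point divided between the two molecules? The 19.7 kcal/mol of electronic energy to distort partner A, the 10.8 kcal/mol of electronic energy to distort partner B and the electronic interaction energy of -11.0 kcal/mol between them add up to the barrier of 19.5 kcal/mol in electronic energy above the separated molecules at B3LYP-D3(BJ)/def2-SVP in the gas phase. Does a surrounding medium alter the picture? Going from the gas phase to the SMD (solvation model based on density) continuum model of toluene at B3LYP-D3(BJ)/def2-SVP, in electronic energy, raises the barrier, counted from the separated molecules, by 1.5 kcal/mol. Going from the gas phase to the SMD (solvation model based on density) continuum model of acetonitrile at B3LYP-D3(BJ)/def2-SVP, in electronic energy, raises the barrier, counted from the separated molecules, by 2.1 kcal/mol. How does the far end of the path compare with its start? The path closes with a reaction energy in electronic energy between the minima at the two ends of the path at B3LYP-D3(BJ)/def2-TZVP//B3LYP-D3(BJ)/def2-SVP in the gas phase that comes to -24.2 kcal/mol.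

One question remains, the height of the step itself. The calculation gives a 28.6 kcal/mol barrier in electronic energy above the complex of the two partners at B3LYP-D3(BJ)/def2-TZVP//B3LYP-D3(BJ)/def2-SVP in the gas phase. The blind forecast of 28.0 kcal/mol for the barrier in electronic energy above the complex of the two partners at B3LYP-D3(BJ)/def2-TZVP//B3LYP-D3(BJ)/def2-SVP in the gas phase was 0.6 kcal/mol too low, which counts as a hit. For steps of this kind the more reliable ωB97M-V/def2-TZVP puts the reaction energy about 7 kcal/mol lower than B3LYP-D3(BJ)/def2-TZVP does, which would make it about -31 kcal/mol for this step.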